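Notes for later. Groups on the reacting atoms come first, read straight off the reaction: `C/[N:2]=[N+:8](\C)[N-:1]C(=O)C(F)(F)F.C1C[CH:9]=[CH:5]O1>>C[N:2]1[N:8](C)[N:1](C(=O)C(F)(F)F)[C@H:5]2OCC[C@@H:9]12`.

In the chain of three nitrogens, N1 is the end that bears the trifluoroacetyl group, and it has the formal minus charge. N8 is the middle atom, with a methyl group and the formal plus charge. N2 is the other end, with a methyl group of its own, and the drawn double bond joins it to N8. The two ends of the chain are different: acyl on one, methyl on the other.

The partner is a five-membered ring with one oxygen. Its double bond runs between C5 and C9. C5 bears one hydrogen and sits directly on the ring oxygen. C9 bears one hydrogen and sits on a ring methylene. The second ring methylene closes the path back to the oxygen.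

Now the product as drawn. N1 is bonded to C5, and N2 is bonded to C9. The nitrogen end with the trifluoroacetyl group therefore sits on the carbon next to the ring oxygen, and the methyl-bearing end sits on the carbon next to the methylene. N1, N8, N2, C9 and C5 make up a new five-membered ring, and this ring shares the C9-C5 bond with the oxygen ring.

Bookkeeping: two bonds form, N2-C9 and N1-C5. N2-N8 drops to a single bond, and C9-C5 drops to a single bond. Each nitrogen in the product has three single bonds and is neutral as drawn. C5 and C9 are stereocentres there, each with one hydrogen. The acyl group and both methyl groups stay on their nitrogens, and the ring oxygen and the two ring methylenes keep their bonds.

The transition state found for this step is exo.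

Energies are electronic, at B3LYP-D3(BJ)/def2-SVP; the barrier is counted from the complex of the two partners; each number in a solvent rests on single points at the gas-phase geometries and is set against the gas phase; 0.5 kcal/mol or less counts as about the same.

The calculation gives this exo saddle point a barrier of 11.0 kcal/mol in the gas phase.

With the conductor-like model, acetonitrile raises the barrier by 0.6 kcal/mol; toluene raises it by 0.4 kcal/mol: the second counts as about the same as in the gas phase.

With SMD, acetonitrile raises the barrier by 0.6 kcal/mol; toluene lowers it by 0.2 kcal/mol: the second counts as about the same as in the gas phase.

The two continuum models part most for toluene: SMD gives a barrier 0.6 kcal/mol lower than the conductor-like model.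

Charges are IAO charges.

The labelled atoms are N1, N2 and N8 of the nitrogen chain and C5 and C9 of the ring double bond: N2-C9 and N1-C5 are the new bonds, N2-N8 drops to a single bond, and C9-C5 drops to a single bond.

The labelled atoms bear 0.13 e less charge, whatever its sign, at the transition state than at the reactant end of the path.

Of every 100 steps computed alike whose labelled atoms bear over 0.10 e less charge, signs aside, at the transition state, acetonitrile in the conductor-like model lowers the barrier in 31, leaves it about the same in 35 and raises it in 34: this step is one of the 34 with the higher barrier; in SMD acetonitrile raises this step's barrier.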